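Look at the drawing before you think of any energy: `O=[N+]([O-])/[CH:3]=[CH:1]/[CH:4]=[CH2:5].Fc1cc(F)cc(C[CH:8]=[O:9])c1>>O=[N+]([O-])[C@H:3]1[CH:1]=[CH:4][CH2:5][C@@H:8](Cc2cc(F)cc(F)c2)[O:9]1`. What sits on the reacting atoms? On the left you have a chain of four carbons, C3, C1, C4 and C5, with double bonds at C3-C1 and C4-C5. The nitro group sits on C3, and C5 is a methylene end. The second molecule is an aldehyde: C8 carries O9 by a double bond, and next to C8 stands a methylene group that links it to a phenyl ring with two fluorine atoms.

What has to change? Two bonds form, C5-C8 and C3-O9. C8-O9 drops to a single bond. C4-C1 rises to a double bond, while C5-C4 and C1-C3 drop to single bonds. In the product, C3, C1, C4, C5, C8 and O9 make up a six-membered ring, with the nitro group on C3. As drawn, from left to right, this step is a hetero-Diels-Alder reaction of a diene with a heterodienophile. The transition state is endo, and at that saddle point the reacting atoms form a ring of six atoms.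

The saddle point and the minima on both sides were optimised at B3LYP-D3(BJ)/def2-SVP, and every other level you will meet here is a single point on those geometries. How high is the barrier of this step, then, and how far does that number differ from one level to another? The level is B3LYP-D3(BJ)/def2-SVP in the gas phase, the energies are given in electronic energy and a barrier is counted from the separated molecules, unless something else is named.

Take the shifts in turn, and begin with the levels that keep the basis set of the optimisation. Set against B3LYP-D3(BJ)/def2-SVP, B3LYP/def2-SVP//B3LYP-D3(BJ)/def2-SVP raises the barrier, counted from the separated molecules, by 12.8 kcal/mol; both barriers are in electronic energy in the gas phase. Now put a different functional on that same basis set. Set against B3LYP-D3(BJ)/def2-SVP, ωB97X-D/def2-SVP//B3LYP-D3(BJ)/def2-SVP raises the barrier, counted from the separated molecules, by 3.2 kcal/mol; both barriers are in electronic energy in the gas phase. Keep this functional and change the basis set. Set against B3LYP-D3(BJ)/def2-SVP, ωB97X-D/6-311+G(d,p)//B3LYP-D3(BJ)/def2-SVP raises the barrier, counted from the separated molecules, by 6.0 kcal/mol; both barriers are in electronic energy in the gas phase. One level remains, and both halves of its name are new. Set against B3LYP-D3(BJ)/def2-SVP, PBE0-D3(BJ)/def2-TZVP//B3LYP-D3(BJ)/def2-SVP raises the barrier, counted from the separated molecules, by 2.4 kcal/mol; both barriers are in electronic energy in the gas phase.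

And the barriers themselves? Go through the levels in the same order. The optimisation's own level gives a barrier of 18.9 kcal/mol at B3LYP-D3(BJ)/def2-SVP in the gas phase, in electronic energy, above the separated molecules. The first single point comes out at a barrier of 31.7 kcal/mol at B3LYP/def2-SVP//B3LYP-D3(BJ)/def2-SVP in the gas phase, in electronic energy, above the separated molecules. Next stands a barrier of 22.1 kcal/mol at ωB97X-D/def2-SVP//B3LYP-D3(BJ)/def2-SVP in the gas phase, in electronic energy, above the separated molecules. The third single point has a barrier of 24.9 kcal/mol at ωB97X-D/6-311+G(d,p)//B3LYP-D3(BJ)/def2-SVP in the gas phase, in electronic energy, above the separated molecules. The last of the four has a barrier of 21.3 kcal/mol at PBE0-D3(BJ)/def2-TZVP//B3LYP-D3(BJ)/def2-SVP in the gas phase, in electronic energy, above the separated molecules.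

What about the step as a whole, from the two molecules to the ring? You start again from the optimisation's own level, with a -29.6 kcal/mol reaction energy at B3LYP-D3(BJ)/def2-SVP in the gas phase, in electronic energy, between the separate, relaxed molecules of the two sides. The single points on the same basis set give a -20.7 kcal/mol reaction energy at B3LYP/def2-SVP//B3LYP-D3(BJ)/def2-SVP in the gas phase, in electronic energy, between the separate, relaxed molecules of the two sides and a -36.0 kcal/mol reaction energy at ωB97X-D/def2-SVP//B3LYP-D3(BJ)/def2-SVP in the gas phase, in electronic energy, between the separate, relaxed molecules of the two sides. The remaining two levels give a -30.3 kcal/mol reaction energy at ωB97X-D/6-311+G(d,p)//B3LYP-D3(BJ)/def2-SVP in the gas phase, in electronic energy, between the separate, relaxed molecules of the two sides and a -31.8 kcal/mol reaction energy at PBE0-D3(BJ)/def2-TZVP//B3LYP-D3(BJ)/def2-SVP in the gas phase, in electronic energy, between the separate, relaxed molecules of the two sides.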